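Which bonds have to be made and broken in `C/[N:8]=[CH:6]/[C:2](OC(F)(F)F)=[CH:5]\[O:3][SiH:9](C)C>>C[N:8](/[CH:6]=[C:2](/OC(F)(F)F)[CH:5]=[O:3])[SiH:9](C)C`, and what does the barrier of this step come to?

N8-Si9 has to form and O3-Si9 has to break. The step drawn here, read from left to right, is a 1,5-shift of a silyl group from oxygen to nitrogen.

Start with the reactant, an open chain whose backbone of five atoms runs N8, C6, C2, C5, O3. N8 carries a methyl group and is joined to C6 by a double bond. C6 bears one hydrogen and is bonded to C2. C2 carries a trifluoromethoxy group and is joined to C5 by a double bond. C5 bears one hydrogen and is bonded to O3, the oxygen that holds the silicon. Si9 carries one hydrogen and two methyl groups. O3 and N8 are the two ends of the backbone, and the silicon passes from one end to the other. The double bonds of the chain have to change places as well: N8-C6 drops to a single bond, C6-C2 rises to a double bond, C2-C5 drops to a single bond, and C5-O3 rises to a double bond. The product is new at its two ends: N8 now bears three single bonds, to the methyl carbon, C6 and Si9, and O3 is a carbonyl oxygen on C5, an aldehyde end.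

One level throughout, B3LYP-D3(BJ)/def2-SVP, geometries and harmonic frequencies included; 298.15 K, an ideal gas at 1 atm; in this class one molecule passes through the saddle point; each barrier is taken from the reactant at its lowest located minimum. Three terms lead from the electronic barrier to the free energy of activation: zero-point energy, thermal enthalpy, and minus the temperature times the entropy, each as a change. +2.3 kcal/mol: that is the correction of this step, whose barrier is 5.4 kcal/mol in electronic energy and 7.7 kcal/mol in free energy. +2.3 kcal/mol is the median correction over 65 of the class's steps, and +1.5 kcal/mol to +3.5 kcal/mol holds four in five of them; the step told here lies inside that range. With 2.3 kcal/mol added, the electronic barrier met the barrier in free energy within 1.2 kcal/mol in at least four of five counted steps; the same serves for a further step of the class. For this step the sum is 7.7 kcal/mol, the computed barrier 7.7 kcal/mol: a gap of 0.0 kcal/mol, inside the margin.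

How often such an estimate holds was counted on some computed cases of the class; for further cases it may hold less often.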